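When `C=[S+][O-]` meets `C#CCC#N`, which carbon of the triple bond ends up on oxygen, and how high is the barrier each way?

Let us start with what the two routes share, and put labels on the atoms: `[CH2:2]=[S+:3][O-:4]` and `N#CC[C:7]#[CH:8]`. On the sulfur side, C2 is double-bonded to S3, and S3 carries O4, with a positive formal charge on sulfur and a negative one on oxygen. In the other molecule a cyanomethyl group stands on C7, and C8 carries a hydrogen. Whichever way the two meet, C2 and O4 each take one carbon of the triple bond, and S3 stays between them. Two bonds form in each case and the formal charges vanish. C2-S3 drops to a single bond, and the triple bond C7-C8 ends up as a double bond inside the new ring. Each product ring counts five atoms: C2, S3, O4, C7 and C8. At the transition state of either route, the reacting atoms also form a ring of five atoms.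

The routes part at a single choice: which carbon goes to which end. On the substituted carbon at oxygen path, C2-C8 and O4-C7 form, and the cyanomethyl group finishes on the ring carbon bound to oxygen: `[CH2:2]=[S+:3][O-:4].N#CC[C:7]#[CH:8]>>N#CC[C:7]1=[CH:8][CH2:2][S:3][O:4]1`. On the substituted carbon at carbon path, C2-C7 and O4-C8 form, and that group finishes on the ring carbon bound to C2: `[CH2:2]=[S+:3][O-:4].N#CC[C:7]#[CH:8]>>N#CC[C:7]1=[CH:8][O:4][S:3][CH2:2]1`.

Three questions are now open. How long are the new bonds at each transition state? How high is each barrier? What charge do the reacting atoms carry at that point?

One note for what comes: charges are IAO charges and bond orders are Wiberg bond orders in the IAO basis, at B3LYP-D3(BJ)/def2-SVP.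

Take the route that joins C2 to C8 and O4 to C7, and walk it up to its saddle point. The optimised structure has C2-C8 at 2.15 Å and O4-C7 at 2.27 Å at the transition state of the substituted carbon at oxygen path. Now swap the carbons, joining C2 to C7 and O4 to C8. Here the optimised structure shows C2-C7 at 2.21 Å and O4-C8 at 2.15 Å at the transition state of the substituted carbon at carbon path. How far along the way do these structures stand? In the calculation, the transition state is early in both paths.

Next come the energies, and here the level is ωB97M-V/def2-TZVP//B3LYP-D3(BJ)/def2-SVP in the gas phase, energies are told in electronic energy and a barrier is measured from the separated molecules, save where something else is named. Set the two barriers side by side. The calculation has it that going from the substituted carbon at carbon path to the substituted carbon at oxygen path lowers the barrier in electronic energy above the separated molecules at ωB97M-V/def2-TZVP//B3LYP-D3(BJ)/def2-SVP in the gas phase by 3.3 kcal/mol, from 22.2 kcal/mol to 18.9 kcal/mol. The substituted carbon at oxygen path is favoured over the substituted carbon at carbon path, of the paths computed. For comparison, the barrier in electronic energy above the separated molecules at B3LYP-D3(BJ)/def2-SVP in the gas phase on the substituted carbon at oxygen path, 8.8 kcal/mol, is lower than that on the substituted carbon at carbon path, 11.8 kcal/mol.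

Each route also ends in its own ring, one with O4 on C7, the other with O4 on C8. For these two rings, the reaction energy in electronic energy between the separate, relaxed molecules of the two sides at ωB97M-V/def2-TZVP//B3LYP-D3(BJ)/def2-SVP in the gas phase on the substituted carbon at carbon path, -54.1 kcal/mol, is higher than that on the substituted carbon at oxygen path, -56.6 kcal/mol.

Back to the saddle points, then, and to the atoms themselves. Begin with the two carbons of the former triple bond. The route joining C2 to C8 carries -0.23 e on C8 at the transition state of the substituted carbon at oxygen path and 0.05 e on C7. The route joining C2 to C7 carries -0.07 e on C7 at the transition state of the substituted carbon at carbon path and -0.12 e on C8.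

Now the two atoms that bring those carbons into the ring. At the carbon end of the sulfur molecule, the charge on C2 at the transition state of the substituted carbon at carbon path, -0.45 e, and that at the transition state of the substituted carbon at oxygen path, -0.44 e, are about the same. At the oxygen end, the charge on O4 at the transition state of the substituted carbon at carbon path, -0.69 e, is more positive than that at the transition state of the substituted carbon at oxygen path, -0.73 e.

Does the charge on O4 at the transition state go along with the barrier here?

In this pair the lower barrier in electronic energy above the separated molecules at ωB97M-V/def2-TZVP//B3LYP-D3(BJ)/def2-SVP in the gas phase goes with the more negative charge on O4 at the transition state.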